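The groups at the reacting atoms can be read straight off the drawing: `[CH:7]#[N+:5][S-:8].c1cncc([C:9]2=[CH:1]CCC2)c1>>c1cncc([C@@:9]23CCC[C@@H:1]2[CH:7]=[N:5][S:8]3)c1`. On the left stands a three-atom chain, a nitrile sulfide. C7 carries one hydrogen and is joined by a triple bond to N5, which bears a positive formal charge. N5 is joined to S8, which bears a negative formal charge and has no further substituent. The second partner is a cyclopentene whose double bond runs between C1 and C9. C1 carries one hydrogen and is joined to a ring methylene group. C9 carries no hydrogen: it is joined to the ring methylene group at the other end of the carbocycle and to a six-membered ring that holds one nitrogen atom, attached at a carbon separated from that nitrogen by one further ring carbon.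

The product is read the same way. C7 is joined to C1 and S8 is joined to C9, so a new five-membered ring closes, running through C7, N5, S8, C9 and C1. The sulfur end of the chain has thus gone to the carbon bearing the six-membered ring, and the carbon end to the carbon bearing hydrogen. C7 keeps its hydrogen and is drawn with a double bond to N5, and the product is drawn with no formal charges. C1-C9 drops to a single bond and becomes the edge shared by the new ring and the old carbocycle, which gives a fused bicycle. C9 now has four carbon or sulfur neighbours and no hydrogen. The six-membered ring stays outside the new ring, and none of its bonds changes as drawn. Two bonds form, C7-C1 and S8-C9, and no bond breaks.

Energies are electronic, at B3LYP-D3(BJ)/def2-SVP; the barrier is counted from the complex of the two partners; each number in a solvent rests on single points at the gas-phase geometries and is set against the gas phase; 0.5 kcal/mol or less counts as about the same. For this step the calculation finds a barrier of 10.8 kcal/mol in the gas phase. The conductor-like model lowers the barrier by 1.1 kcal/mol in acetonitrile and lowers it by 0.4 kcal/mol in toluene: the second counts as about the same as in the gas phase. SMD lowers the barrier by 0.8 kcal/mol in acetonitrile and raises it by 0.2 kcal/mol in toluene: the second counts as about the same as in the gas phase. The two continuum models part most for toluene: SMD gives a barrier 0.6 kcal/mol higher than the conductor-like model. By charge is meant the IAO charge. The labelled atoms are, as drawn, C7, N5 and S8 of the chain and C1 and C9 of the cyclopentene: C7-C1 and S8-C9 form at them, C7-N5 is drawn triple on the left and double on the right, and C1-C9 drops to a single bond. Signs aside, the labelled atoms bear about as much charge at the transition state as at the reactant end of the path. Take 100 steps computed alike whose labelled atoms bear about as much charge, signs aside, at the transition state: acetonitrile in the conductor-like model lowers the barrier in 46 of them, leaves it about the same in 36 and raises it in 18; this step is among the 46 with the lower barrier; in SMD acetonitrile lowers this step's barrier.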